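`COC(=O)[C:5]1=[C:2](C(F)F)[CH2:1][N:3]=[N:4][CH2:9]1`

As drawn, a difluoromethyl group sits on C2 and a methyl ester group on C5, and these two ring carbons stand next to C1 and C9, the two methylene carbons bonded to nitrogen: `COC(=O)[C:5]1=[C:2](C(F)F)[CH2:1][N:3]=[N:4][CH2:9]1>>COC(=O)[C:5]([C:2](C(F)F)=[CH2:1])=[CH2:9].[N:3]#[N:4]`. The step drawn here, read from left to right, is a retro-Diels-Alder loss of dinitrogen from a 3,6-dihydropyridazine to a diene. The reactant is a six-membered ring in which C1 is bonded to N3, N3 to N4 by a double bond, N4 to C9, C9 to C5, C5 to C2 by a double bond, and C2 to C1. N3 and N4 carry no substituent beyond their ring neighbours. C2 and C5 bear different groups, so C1 and C9 are distinct positions in the drawing. On the product side stand two molecules. One is dinitrogen, formed from N3 and N4. The other is the open-chain diene, whose four-carbon backbone runs C1, C2, C5, C9, with a methylene end at each terminus. Two bonds break, C1-N3 and C9-N4, and no pair of atoms that is unbonded in the reactant is bonded in the products. C1-C2 rises to a double bond, and C5-C9 rises to a double bond. C2-C5 drops to a single bond. N4-N3 rises to a triple bond. Each reaction energy is taken between the separate, relaxed molecules of the two sides; one set of geometries, optimised at B3LYP-D3(BJ)/def2-SVP, serves both levels; the energies are electronic, in the gas phase. This step's reaction energy reads -31.2 kcal/mol at B3LYP/def2-SVP and -27.5 kcal/mol at B3LYP-D3(BJ)/def2-SVP; the shift is +3.7 kcal/mol. For this class (345 counted steps), the median shift is +3.9 kcal/mol and eight of ten fall between +3.3 kcal/mol and +5.6 kcal/mol; among those counted, this step lies inside that span. On a further step of the class, add 3.9 kcal/mol to its reaction energy at B3LYP/def2-SVP to estimate the one at B3LYP-D3(BJ)/def2-SVP, usually to within 1.7 kcal/mol, as far as that span reaches from the median; what the margin covers is the shift's spread among the counted steps, not the error of either level. On this step: -31.2 kcal/mol plus 3.9 kcal/mol gives -27.3 kcal/mol; the value computed at B3LYP-D3(BJ)/def2-SVP is -27.5 kcal/mol, a gap of 0.2 kcal/mol, inside the margin.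

How often such an estimate holds was counted on some computed cases of the class; for further cases it may hold less often.

For steps of this kind the more reliable ωB97M-V/def2-TZVP puts the reaction energy about 5 kcal/mol lower than B3LYP-D3(BJ)/def2-SVP does, which would make it about -32 kcal/mol for this step.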